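In `[N-:6]=[N+:9]=[O:4].C[C:1]#[C:2]c1ccccc1Cl>>C[c:1]1[n:6][n:9][o:4][c:2]1-c1ccccc1Cl` two new bonds have to form, O4-C2 at the alkyne carbon that carries the aryl ring and N6-C1 at the alkyne carbon that carries the methyl group, and no bond has to break outright. One molecule is nitrous oxide, a chain of three atoms, N6, N9 and O4, drawn with two double bonds. N9 carries the formal positive charge, N6 carries the formal negative charge, and O4 is the uncharged end of the chain. The other molecule is an alkyne with its triple bond between C1 and C2. The methyl group sits on C1 and a phenyl ring sits on C2. That ring has a chlorine on the carbon next to the one joined to C2. Each end of the triple bond carries one group and no hydrogen. At the oxygen end of the chain, O4-N9 drops to a single bond, and in the alkyne C2-C1 drops to a double bond. The product holds a new ring of five atoms, built from the whole three-atom chain and the two alkyne carbons, and the formal charges of the chain are gone.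

We have computed 39 reactions of this reaction's class ourselves and counted them into a card (a summary in numbers, counted over reactions of one class); as drawn, each of them is a 1,3-dipolar cycloaddition of nitrous oxide to an alkyne; these reactions all pair nitrous oxide with a disubstituted alkyne. Measured from the separated molecules, every barrier here is an electronic energy at ωB97M-V/def2-TZVP//B3LYP-D3(BJ)/def2-SVP in the gas phase. Half of the card's barriers lie under 29.0 kcal/mol, half over it; the middle eight tenths reach from 27.3 kcal/mol to 30.2 kcal/mol. For a member left out, the estimate by the others' median lies 1.0 kcal/mol from its calculated barrier on the mean; it comes within two kcal/mol for 95% of the members. The other members' median gives this reaction 28.9 kcal/mol. Calculated, this reaction's barrier is 30.1 kcal/mol. Against the card's middle eight tenths this barrier lies at the span's upper edge, within 0.1 kcal/mol of that end. Estimate and calculation lie 1.2 kcal/mol apart, the estimate too low; on the mean the card errs by 1.0 kcal/mol, so this miss is about as large. At the saddle point, for O4-C2 eight of ten of the card's reactions have 2.12 Å to 2.22 Å, the card estimates 2.18 Å, and the calculation gives 2.24 Å; for N6-C1 eight of ten of the card's reactions have 1.98 Å to 2.07 Å, the card estimates 2.04 Å, and the calculation gives 1.97 Å.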